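`COC(=O)[C:3]1=[CH:8][C@H:5]2CC(C)(C)[C@@H:6]1[O:1][C:7]2=O`

C5-C7 and C6-O1 are the bonds to find in the reaction in front of you: `COC(=O)[C:3]1=[CH:8][C@H:5]2CC(C)(C)[C@@H:6]1[O:1][C:7]2=O>>COC(=O)[C:3]1=[CH:6]C(C)(C)C[CH:5]=[CH:8]1.O=[C:7]=[O:1]`. The step drawn here, read from left to right, is a retro-Diels-Alder loss of carbon dioxide from the bicyclic adduct of a 2-pyrone and an alkene. What do you see in the reactant? You see a six-membered carbon ring that has C3, C8, C5, a methylene carbon, a carbon bearing two methyl groups and C6, with C6 bonded back to C3. C3 and C8 share the double bond of that ring. C5 and C6 are the bridgeheads, and a two-atom bridge joins them: O1 sits on C6, C7 sits on C5, and O1 is bonded to C7, which also carries a carbonyl oxygen. What sits at the reacting atoms? C3 bears the ester group, while C8, C5 and C6 bear one hydrogen each. The methylene carbon is the ring neighbour of C5, and the carbon with the two methyl groups is the ring neighbour of C6. Which bonds have to break? C5-C7 breaks and C6-O1 breaks, and carbon dioxide is made up of C7, O1 and the carbonyl oxygen. Which bonds are made? No pair of atoms that stands apart in the reactant is joined in the products. O1-C7 rises to a double bond. In the ring, C5-C8 rises to a double bond, C3-C6 rises to a double bond, and C8-C3 drops to a single bond. A barrier is counted from the reactant at its lowest located minimum; every structure stays as optimised in the gas phase; a solvent model changes the energy alone; every barrier here is an electronic energy at B3LYP-D3(BJ)/def2-SVP. From the gas phase to a conductor-like polarizable continuum model of acetonitrile this step's barrier goes from 32.8 kcal/mol to 32.0 kcal/mol; the shift with the change of medium is -0.8 kcal/mol. Across the 400 steps counted in this class, this change of medium moves the barrier by -1.8 kcal/mol in the median; -2.4 kcal/mol to -0.8 kcal/mol covers eight of ten steps; this step is one of the counted; it lies at the upper edge of that span. As for a further step of this class, the class's rule gives that step's barrier in the conductor-like model of acetonitrile as the one in the gas phase less 1.8 kcal/mol; the margin that goes with the estimate is 1.0 kcal/mol, the farthest that the span runs from its median; the margin is on the shift alone, not on how true the continuum model is; more than half of the median shift is margin here (1.0 kcal/mol of 1.8 kcal/mol): the direction carries to a further step, the size much less so. This step's barrier by the rule is 32.8 kcal/mol less 1.8 kcal/mol, which is 31.0 kcal/mol; computed in the conductor-like model of acetonitrile, the barrier is 32.0 kcal/mol; the gap, 1.0 kcal/mol, lies inside the margin; had nothing been taken off, only 0.8 kcal/mol would lie between the two: this step is served better without the rule.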